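`C[C:2](C)=[S+:4][O-:1].COCC[C:3]#[CH:5]`

Two bonds have to be made here, C2-C5 and O1-C3, and no atom leaves either partner: `C[C:2](C)=[S+:4][O-:1].COCC[C:3]#[CH:5]>>COCC[C:3]1=[CH:5][C:2](C)(C)[S:4][O:1]1`. As drawn, from left to right, this step is a 1,3-dipolar cycloaddition of a sulfine (a thiocarbonyl oxide) to an alkyne.

I start with what the drawing tells me. On the left, C2 carries two methyl groups and a double bond to S4, and S4 carries O1, with the formal plus charge on S4 and the formal minus charge on O1. On the right, C3 and C5 are joined by a triple bond. C5 carries the terminal hydrogen, and C3 carries a chain of two methylene groups that ends in the methoxy group.

Now the bookkeeping. Each alkyne carbon picks up one new partner: C5 takes C2, and C3 takes O1. C2-S4 drops to a single bond. C5-C3 is triple on the left and double on the right. S4-O1 is drawn single on both sides, while S4 and O1 lose their formal charges. The ring drawn on the right has five members: O1, C3, C5, C2 and S4. The methyl groups and the methoxy chain stay outside that ring.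

That is as far as the drawing goes, and the rest has to come from the calculation. For the energies, unless something else is named, an energy here is an electronic energy at B3LYP-D3(BJ)/def2-SVP in the gas phase and a barrier is counted from the complex of the two partners. For the bonds, charges are IAO charges and bond orders are Wiberg bond orders in the IAO basis.

I look at the two gaps that have to close, C2 to C5 and O1 to C3: 2% into the stretch of the path in which the bonds change, the electronic energy at B3LYP-D3(BJ)/def2-SVP in the gas phase stands at 14.8 kcal/mol above the complex of the two partners; C2-C5 is 2.60 Å long (bond order 0.06), O1-C3 is 2.57 Å long (0.05).

How high is the climb for a chemist planning this step? The calculation gives a barrier of 23.2 kcal/mol in electronic energy above the complex of the two partners at B3LYP-D3(BJ)/def2-SVP in the gas phase. Beside it stands a barrier of 28.6 kcal/mol in electronic energy above the complex of the two partners at ωB97M-V/def2-TZVP//B3LYP-D3(BJ)/def2-SVP in the gas phase. The path runs in one stage.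

How far have the forming bonds come at the transition state? At the transition state the two forming bonds stand, on average, at 30% of their change in bond order; under 40% counts as early and over 60% as late, so it is early; the per cent of the stretch measures something else, the place on the way.

And where does the transition state lie on the path? 35% of the stretch of the path in which the bonds change lies before the transition state.

Back to the same two pairs, C2 with C5 and O1 with C3: 35% into the stretch of the path in which the bonds change, the electronic energy at B3LYP-D3(BJ)/def2-SVP in the gas phase stands at 23.2 kcal/mol above the complex of the two partners; C2-C5 is 2.16 Å long (bond order 0.36), O1-C3 is 2.26 Å long (0.25).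

The path goes on beyond the point at 35% of that stretch: the energy there is still 74.7 kcal/mol above the minimum at the product end of the path. The calculation finds a reaction energy of -51.5 kcal/mol in electronic energy between the minima at the two ends of the path at B3LYP-D3(BJ)/def2-SVP in the gas phase. The def2-SVP basis is too small for the bonds of oxidised sulfur. On the same geometries the more reliable ωB97M-V/def2-TZVP gives this step a reaction energy of -43.7 kcal/mol.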